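The groups at the reacting atoms can be read from the drawing of the step: `F[B-:5](F)([CH2:9][CH:3]=[CH2:8])[N+:6](C1CCCC1)=[CH2:4]>>F[B:5](F)[N:6](C1CCCC1)[CH2:4][CH2:8][CH:3]=[CH2:9]`. The step drawn here, read from left to right, is a transfer of the allyl group from boron to the imine carbon within the adduct of an allylborane with an imine, over a ring of six, giving an aminoborane. In the reactant `[CH2:8]=[CH:3][CH2:9][B-:5](F)(F)[N+:6](=[CH2:4])C1CCCC1`, B5 carries a formal negative charge and is bound to four atoms: two fluorines, the methylene carbon C9 of the allyl group, and N6. N6 carries a formal positive charge; beside B5 it bears a cyclopentyl ring and a double bond to C4, a methylene carbon with two hydrogens and no other substituent. In the allyl group, C9 is joined to C3, which bears one hydrogen and a double bond to C8, the methylene end. C8-C4 forms and C9-B5 breaks. In the same step, C3-C9 rises to a double bond, C8-C3 drops to a single bond, and N6-C4 drops to a single bond. At the saddle point, B5, N6, C4, C8, C3 and C9 form a ring of six atoms in a boat shape. The aminoborane `[CH2:9]=[CH:3][CH2:8][CH2:4][N:6]([B:5](F)F)C1CCCC1` has no formal charge on B5 or N6: C4 and C8 are now two linked methylene carbons on N6, the chain ends in the double bond between C3 and C9, and B5 has three bonds, to its two fluorines and N6. Both barriers count from the reactant at its lowest located minimum, at B3LYP-D3(BJ)/def2-SVP, with geometries and harmonic frequencies of that level, as an ideal gas at 298.15 K and 1 atm; in this class one molecule passes through the saddle point. A Gibbs free energy of activation adds to the electronic barrier the changes in zero-point energy, thermal enthalpy and, times minus the temperature, entropy. The correction of +1.0 kcal/mol carries this step's electronic barrier, 13.8 kcal/mol, to the barrier in free energy, 14.8 kcal/mol. A lone molecule gives up neither its translation nor much of its rotation on the way up, so the entropy term stays small: +1.5 kcal/mol. In the 192 steps counted for this class the median correction is +1.6 kcal/mol, four in five from +1.0 kcal/mol to +2.4 kcal/mol; this step's correction lies at the lower end of that range. Once 1.6 kcal/mol was added, the electronic barrier came within the margin, 0.8 kcal/mol, of the barrier in free energy in at least four of five counted steps; estimate a further step likewise. For this step the sum is 15.4 kcal/mol, the computed barrier 14.8 kcal/mol: a gap of 0.6 kcal/mol, inside the margin.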